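Which groups sit on or next to the reacting atoms of `FC(F)[C:7]#[N+:2][S-:3].C/[N:9]=[CH:8]/CC(F)(F)F>>C[N:9]1[C:7](C(F)F)=[N:2][S:3][C@@H:8]1CC(F)(F)F`? C7 carries a difluoromethyl group. N9 carries a methyl group, and C8 carries one hydrogen and a methylene end bearing a trifluoromethyl group.

The step drawn here, read from left to right, is a 1,3-dipolar cycloaddition of a nitrile sulfide to an imine.

What is each molecule on the left? The nitrile sulfide `FC(F)[C:7]#[N+:2][S-:3]` is a chain of C7, N2 and S3, with a triple bond between C7 and N2, a positive formal charge on N2 and a negative formal charge on S3. The imine `C/[N:9]=[CH:8]/CC(F)(F)F` has its double bond between N9 and C8.

What stands on the right? The product `C[N:9]1[C:7](C(F)F)=[N:2][S:3][C@@H:8]1CC(F)(F)F` is one neutral molecule with a five-membered ring. That ring runs from N9 through C7, N2 and S3 to C8. C8 is drawn as a stereocentre with one defined hand.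

Which bonds are new, and which are gone? C7-N9 is a new bond, and S3-C8 is a new bond. N9-C8 drops to a single bond. C7-N2, a triple bond on the left, is drawn as a double bond on the right. No bond breaks outright, and the formal charges on N2 and S3 are gone.

The two reaction energies told here are taken between the separate, relaxed molecules of the two sides, as the product side's energy less the reactant side's; energies, geometries and harmonic frequencies alike come from B3LYP-D3(BJ)/def2-SVP, gas phase; in this class two molecules become one. In electronic energy the reaction energy is -49.8 kcal/mol, with zero-point energy -45.9 kcal/mol: this step's correction comes to +3.9 kcal/mol. Zero-point energy is what vibrations hold even at absolute zero; two molecules end as one, so free motion has turned into further vibrations, and the product side holds more zero-point energy.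

For the 22,029 computed steps of whatever class in which two molecules become one, the largest with 28 non-hydrogen atoms, the corrections have their median at +4.5 kcal/mol; +3.4 kcal/mol to +5.6 kcal/mol holds four in five; for a step whose class is not counted, that gives: electronic reaction energy plus 4.5 kcal/mol, margin 1.1 kcal/mol. That margin comes from the classes counted, most of them cycloadditions, and holds less often outside them. Among 69 counted steps of this class the median correction is +3.9 kcal/mol; +3.4 kcal/mol to +4.7 kcal/mol holds four in five; this step's own correction lies inside that range. Knowing the class sharpens the estimate: add 3.9 kcal/mol to the electronic reaction energy of a further step to reach the one with zero-point energy, margin 0.8 kcal/mol (how far that range reaches from its median); the two margins come from how far the corrections scatter; the error of the level itself is in neither.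

For this step the count of molecules alone leads to -45.3 kcal/mol, the calculation to -45.9 kcal/mol: a gap of 0.6 kcal/mol, inside the count's margin of 1.1 kcal/mol. With the class's median, -49.8 kcal/mol plus 3.9 kcal/mol, the estimate for this step, -45.9 kcal/mol, meets the computed value to the tenth; on this step the class's rule is the closer of the two.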